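Which bonds have to be made and broken in `[CH2:3]=[S+:4][O-:7].O=C(c1ccco1)[CH:8]=[CH2:6]>>O=C(c1ccco1)[C@@H:8]1[CH2:3][S:4][O:7][CH2:6]1`?

Two bonds have to be made, C3-C8 and O7-C6. The step drawn here, read from left to right, is a 1,3-dipolar cycloaddition of a sulfine (a thiocarbonyl oxide) to an alkene.

Take the left side, starting with the sulfine. Its carbon, C3, is a methylene end, joined by a double bond to S4, and S4 carries O7. As drawn, S4 bears a positive formal charge and O7 a negative one. The partner is a ketone whose carbonyl carbon carries a furan ring on one side and C8 on the other. C8 has one hydrogen and a double bond to C6, and C6 is a methylene end.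

On the right stands a single molecule, `O=C(c1ccco1)[C@H:8]1[CH2:6][O:7][S:4][CH2:3]1`. The new bond C3-C8 joins the sulfine carbon to the carbon that bears the carbonyl group, and the new bond O7-C6 joins the sulfine oxygen to the methylene end of the alkene. C3-S4 drops to a single bond, and C8-C6 drops to a single bond. No drawn bond breaks outright. A five-membered ring runs C8, C3, S4, O7, C6 and back to C8. The product carries no formal charges. C8 bears four different groups, and the product is drawn with one configuration there.

Both levels are run on one set of geometries, from B3LYP-D3(BJ)/def2-SVP; the comparison is of electronic energies in the gas phase; reaction energies are differences between the separate, relaxed molecules of the two sides. The reaction energy of this step is -37.7 kcal/mol at B3LYP/def2-SVP, -43.9 kcal/mol at B3LYP-D3(BJ)/def2-SVP: the reaction energy shifts by -6.2 kcal/mol. For this class (512 counted steps), the median shift is -9.6 kcal/mol, with eight of ten between -11.6 kcal/mol and -7.4 kcal/mol; this step, one of those counted, lies over that span. For a further step in this class, its reaction energy at B3LYP/def2-SVP less 9.6 kcal/mol stands for the one at B3LYP-D3(BJ)/def2-SVP, give or take 2.2 kcal/mol, as far as that span reaches from the median; that margin is on the change of level alone. Applied to this step, the rule turns -37.7 kcal/mol into -47.3 kcal/mol (less 9.6 kcal/mol), against -43.9 kcal/mol at B3LYP-D3(BJ)/def2-SVP; the difference, 3.4 kcal/mol, is outside the margin. Oxidised sulfur needs a larger basis than def2-SVP. With the geometries unchanged, a better level, ωB97M-V/def2-TZVP, gives this step a reaction energy of -35.1 kcal/mol.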